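Question: how far along its path does the saddle point of this step lie, how does that go with the reaction energy, and does the step go with its class?

Answer: the groups at the reacting atoms can be read off the reaction as drawn, `COc1ccc([CH:9]=[N+:7]=[N-:1])cc1.C[C:4]#[C:5]Br>>COc1ccc([C@H:9]2[N:7]=[N:1][C:4](C)=[C:5]2Br)cc1`. As drawn, from left to right, this step is a 1,3-dipolar cycloaddition of a diazo compound to an alkyne.

The diazo compound `COc1ccc([CH:9]=[N+:7]=[N-:1])cc1` has its carbon, C9, bonded to one hydrogen, to N7 and to an aromatic ring, and that ring carries a methoxy group para to C9. The chain runs from C9 through N7 to N1, with a formal positive charge on N7 and a formal negative charge on N1. The alkyne `C[C:4]#[C:5]Br` is a small molecule: C4 carries a methyl group, C5 carries a bromine atom, and a triple bond joins the two carbons. Neither alkyne carbon holds a hydrogen.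

Two bonds form. C9-C5 forms between the carbon of the diazo compound and the alkyne carbon that bears the bromine. N1-C4 forms between the terminal nitrogen and the alkyne carbon that bears the methyl group. No bond is drawn as breaking. C9-N7 drops to a single bond, and C5-C4 drops to a double bond. N7 and N1 are joined by a double bond on both sides of the drawing, and the product `COc1ccc([C@H]2N=NC(C)=C2Br)cc1` has a formal charge on neither atom.

In that product a ring closes, running from C9 through N7, N1, C4 and C5 and back to C9. C9 now bears four different groups: the hydrogen, the methoxy-substituted aromatic ring, N7 and C5, and it is drawn as a stereocentre. The bromine stands on C5, the ring neighbour of C9. The methyl group stands on C4, the ring neighbour of N1. At the saddle point the reacting atoms C9, N7, N1, C4 and C5 form a ring of five atoms.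

Energies are electronic, at B3LYP-D3(BJ)/def2-SVP in the gas phase, counted from the complex of the two partners; how far a bond has come means the share made of its change in Wiberg bond order between the path's two ends. The barrier comes to 17.5 kcal/mol, the reaction energy to -48.4 kcal/mol. At the saddle point C9-C5 measures 2.28 Å (bond order 0.27) and N1-C4 measures 2.36 Å (bond order 0.22). The 233 steps of its class, computed alike, have a median of 27% for how far the two forming bonds have come at the saddle point, and eight of ten lie between 23% and 30%; here it is 24% on the mean: this step lies at the lower edge of that span, within a point of its end. Halved at the median of their reaction energies, -44.0 kcal/mol, these steps show a median of 25% at the saddle points of the more downhill half and of 28% in the other half: in this class the bonds have come less far at the saddle points of the more downhill steps; this step is of the more downhill half. Three classes, computed alike and ordered by their median reaction energies, each with that median and, behind it, the median of how far the bonds have come at its saddle points: this step's own class, 233 steps: -44.0 kcal/mol, 27%; 90 steps of the kind a [3,3]-sigmatropic rearrangement of an allylic imidate to an amide (the Overman type): -19.1 kcal/mol, 45%; 71 steps of the kind a 1,3-dipolar cycloaddition of nitrous oxide to an alkene: +0.9 kcal/mol, 42%. On a next step of this step's class allow for 4 points to either side of the class's median: eight of ten or more of its steps lie within that; less far the more downhill that next step is. At the more reliable ωB97M-V/def2-TZVP the median reaction energy for the 1,3-dipolar cycloaddition of nitrous oxide to an alkene would be about -5 kcal/mol in place of +0.9 kcal/mol, so over half of the steps counted for it are downhill, not uphill.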